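The forecaster thought first of a four-centre fragmentation on seeing `CNN(N)[CH2:3][CH:2](N)[OH:1]` and its two products, `N[CH:2]=[O:1]` and `CNN(N)[CH3:3]`. As drawn, H1 sits on O1, O1 is bonded to C2, and C2 carries an amino group and is joined to the methylene carbon C3, which in turn hangs on the central nitrogen of the triazane chain. In the products the former H1 is found on C3, now a methyl carbon, and C2 with O1 has become a carbonyl group bearing the amino group. The changes can be read off the drawings. O1-H1 breaks. C2-C3 breaks. C3-H1 forms. C2-O1 rises to a double bond. The reacting atoms O1, C2, C3 and H1 make up a ring of four atoms at the transition state.

From this ring the forecaster reasoned toward the barrier. It reasoned that a hydrogen passed between two centres that cannot align well would be costly to move, and that the cleavage of a strong carbon-carbon sigma bond would add to the cost. The forecaster argued that the amino group on C2 should help by donating into the developing carbonyl group, and that the triazane nitrogen next to C3 might help the carbon that receives the hydrogen. These aids were expected to bring the barrier down relative to a bare alcohol fragmentation, yet the forecaster thought that the small ring would keep it high.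

On the look of the saddle point, the forecaster reasoned from the balance of bonds traded. It thought that a carbon-carbon and an oxygen-hydrogen bond given up for a carbon-hydrogen bond and a carbonyl pi bond should leave the two ends of the path close in energy. A high barrier on such a balanced profile should, the forecaster concluded, place the transition state near the middle. It therefore expected C2-C3 to be stretched beyond its normal length while the new C3-H1 contact would still be long.

Geometry comes before energy. The carbon-carbon bond starts from a C2-C3 distance of 1.54 Å at the reactant end of the path, and the optimised saddle point has a C2-C3 distance of 2.52 Å at the transition state. On this separation, the forecast of 2.10 Å for C2-C3 came out 0.42 Å too short. The hydrogen is the next question. The calculation places it with a C3-H1 distance of 1.85 Å, to be set beside a C3-H1 distance of 1.10 Å at the product end of the path. The blind forecast of 1.45 Å for C3-H1 at the transition state came out 0.40 Å too short. The bond that H1 is to leave shows an O1-H1 distance of 0.97 Å at the reactant end of the path and an O1-H1 distance of 1.03 Å at the transition state.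

How far each bond has come is a matter of bond orders, and for these a convention is needed: the charges are IAO charges and the bond orders are of Wiberg's kind, in the IAO basis, at B3LYP-D3(BJ)/def2-SVP. By that count C2-C3 stands at 74% of its change in bond order at the transition state, while O1-H1 stands at 24% of its change in bond order and C3-H1 stands at 19% of its change in bond order. The same saddle point carries a C2-O1 bond order of 1.22. As for the sequence, along the path C2-C3 changes before O1-H1, and along the path O1-H1 and C3-H1 change together. The path runs in one stage. The charges tell where the electrons of the parting bond go: C3 bears -0.17 e on C3 at the reactant end of the path and -0.54 e on C3 at the transition state. Its former partner C2 has 0.21 e on C2 at the reactant end of the path and 0.29 e on C2 at the transition state. Averaged over the bonds, the three forming and breaking bonds have made 39% of their change in bond order on average. Regarding the place of the saddle point along the path, the blind forecast that the transition state would be central does not hold: this is an early transition state.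

The energies remain, and their convention is stated once: what follows is electronic energy at ωB97M-V/def2-TZVP on geometries from B3LYP-D3(BJ)/def2-SVP in the gas phase wherever nothing else is named, with each barrier counted from the minimum at the reactant end of the path. The two ends of the path are separated by a -5.9 kcal/mol reaction energy in electronic energy between the minima at the two ends of the path at ωB97M-V/def2-TZVP//B3LYP-D3(BJ)/def2-SVP in the gas phase. The climb to the four-membered saddle point comes out as a 72.0 kcal/mol barrier in electronic energy above the minimum at the reactant end of the path at ωB97M-V/def2-TZVP//B3LYP-D3(BJ)/def2-SVP in the gas phase. Against this value, the blind forecast of 64.0 kcal/mol for the barrier in electronic energy above the minimum at the reactant end of the path at ωB97M-V/def2-TZVP//B3LYP-D3(BJ)/def2-SVP in the gas phase came out 8.0 kcal/mol too low.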